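`[H]/N=[CH:1]\[NH:4][N:3]=[C:9](N)N`

Four atoms make up the ring of reacting atoms at the saddle point: C1, N4, C9 and N3. Everything that changes in this step changes among them, so I start there.

The reactant is `[H]/N=[CH:1]\[NH:4][N:3]=[C:9](N)N`. The formimidoyl carbon C1 hangs on N4, N4 is bonded to N3, and N3 is double-bonded to C9, the carbon that carries two amino groups. The product is `[H]/N=[CH:1]\[N:3]1[C:9](N)(N)[NH:4]1`, a three-membered ring of N3, C9 and N4. Reading the two drawings against each other: N4-C9 forms, which closes the small ring. C1-N3 forms and N4-C1 breaks, so the formimidoyl group moves from one nitrogen to its neighbour. C9-N3 drops to a single bond. N4 keeps its hydrogen throughout, and the N4-N3 link is single on both sides.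

The saddle point and the minima on both sides of it were optimised at B3LYP-D3(BJ)/def2-SVP; the other levels are single points on those geometries.

Questions to keep open while reading on. How high is the climb for a group shift and a ring closure packed into one step? What does the dispersion term contribute to it? How far does the number differ at the other levels?

Convention for my notes: what follows is electronic energy at B3LYP-D3(BJ)/def2-SVP in the gas phase wherever nothing else is named, with each barrier counted from the minimum at the reactant end of the path.

Shifts come ahead of the absolute values. Taking the dispersion term out is the nearest change in name, and at B3LYP-D3(BJ)/def2-SVP, in electronic energy, the D3(BJ) dispersion term moves the barrier, counted from the minimum at the reactant end of the path, by 0.3 kcal/mol, which counts as about the same. Next comes the level that differs in both parts of its name: in electronic energy in the gas phase, the change from B3LYP-D3(BJ)/def2-SVP to M06-2X/def2-TZVP//B3LYP-D3(BJ)/def2-SVP lowers the barrier, counted from the minimum at the reactant end of the path, by 7.1 kcal/mol.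

Now the barriers themselves: on the geometries optimised at B3LYP-D3(BJ)/def2-SVP, the saddle point's and those of the minima on both sides, the barrier in electronic energy above the minimum at the reactant end of the path in the gas phase comes to 84.8 kcal/mol at B3LYP-D3(BJ)/def2-SVP, 85.1 kcal/mol at B3LYP/def2-SVP and 77.7 kcal/mol at M06-2X/def2-TZVP.

Reaction energies, same order of levels. At the geometry's own level the step shows a 26.8 kcal/mol reaction energy in electronic energy between the minima at the two ends of the path at B3LYP-D3(BJ)/def2-SVP in the gas phase. With the dispersion term left out it is a 27.6 kcal/mol reaction energy in electronic energy between the minima at the two ends of the path at B3LYP/def2-SVP//B3LYP-D3(BJ)/def2-SVP in the gas phase. The third single point comes out as a 22.7 kcal/mol reaction energy in electronic energy between the minima at the two ends of the path at M06-2X/def2-TZVP//B3LYP-D3(BJ)/def2-SVP in the gas phase.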